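`C[Si](C)(C)O[CH2:3][CH2:7][O:8][C:2](C)=[O:1]`

Student: What does putting an oxazol-2-yl group on C3 in place of a trimethylsiloxy group do to this ester elimination?

Tutor: Let us begin with the drawings. The trimethylsiloxy member is the reaction `C[Si](C)(C)O[CH2:3][CH2:7][O:8][C:2](C)=[O:1]>>C[C:2]([OH:1])=[O:8].C[Si](C)(C)O[CH:3]=[CH2:7]`, and the oxazol-2-yl member is `C[C:2](=[O:1])[O:8][CH2:7][CH2:3]c1ncco1>>C[C:2]([OH:1])=[O:8].c1coc([CH:3]=[CH2:7])n1`. In both esters, C3 carries H3 and the varied group, C7 is bonded to C3 and to O8, and O8 is bonded to C2, whose carbonyl oxygen is O1. The varied group stands directly on C3, an atom that gives up its bond to H3. The trimethylsiloxy group is attached through its oxygen, and the oxazol-2-yl group through the ring carbon between nitrogen and oxygen. In the same step, H3-O1 forms, H3-C3 and C7-O8 break, and C3-C7 rises to a double bond; the reacting atoms form a ring of six atoms at the transition state. On the ester side, O8-C2 rises to a double bond and C2-O1 drops to a single bond.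

The forecaster reasoned that the oxazol-2-yl ring should accept electron density from C3. It expected that ring to conjugate with the forming double bond as well. The forecaster reasoned that the oxygen of the trimethylsiloxy group would help through conjugation too. It thought that this oxygen would also work against partial negative character at C3 and weaken the acidity of H3. The forecaster expected the oxazol-2-yl member to have the lower barrier, and it guessed that the help from conjugation shared by both groups would limit the gap.

Barriers are counted from the reactant at its lowest located minimum; unless something else is named they are given in electronic energy, in the gas phase, at ωB97M-V/def2-TZVP//B3LYP-D3(BJ)/def2-SVP. The blind forecast that the oxazol-2-yl member would have the lower barrier holds: the barrier in electronic energy above the reactant at its lowest located minimum at ωB97M-V/def2-TZVP//B3LYP-D3(BJ)/def2-SVP in the gas phase for the oxazol-2-yl member, 46.5 kcal/mol, is lower than that for the trimethylsiloxy member, 56.1 kcal/mol. Going from one group to the other, the barrier in electronic energy above the reactant at its lowest located minimum at ωB97M-V/def2-TZVP//B3LYP-D3(BJ)/def2-SVP in the gas phase of the trimethylsiloxy member lies 9.6 kcal/mol above that of the oxazol-2-yl member. The blind forecast of 3.0 kcal/mol for the gap by which the oxazol-2-yl member would lie below the other, both barriers taken in electronic energy above the reactant at its lowest located minimum at ωB97M-V/def2-TZVP//B3LYP-D3(BJ)/def2-SVP in the gas phase, came out 6.6 kcal/mol too small.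

Now look at each transition state, one bond at a time. Bond orders are Wiberg bond orders in the IAO basis, at B3LYP-D3(BJ)/def2-SVP. The group stands on C3. The bond to ask about is H3-C3, and here the share of its change in bond order that H3-C3 has made at the transition state of the oxazol-2-yl member, 64%, is larger than that at the transition state of the trimethylsiloxy member, 50%. H3 goes to O1. The share of its change in bond order that H3-O1 has made at the transition state of the oxazol-2-yl member, 59%, is larger than that at the transition state of the trimethylsiloxy member, 43%. C7-O8 lies one atom away from C3, on the ester side, and the share of its change in bond order that C7-O8 has made at the transition state of the trimethylsiloxy member, 61%, is larger than that at the transition state of the oxazol-2-yl member, 43%. At the transition state of the oxazol-2-yl member, H3-O1 is further along than C7-O8, and at the transition state of the oxazol-2-yl member, H3-C3 is further along than C7-O8. Looking at the set as a whole, the two members are about the same in the mean share of their change in bond order that the three forming and breaking bonds have made and the synchronicity, all at the transition state. As for the place of each saddle point on the path, the transition state is central in both members. At the end of the step stand the acid and the alkene, and the reaction energy in electronic energy between the separate, relaxed molecules of the two sides at ωB97M-V/def2-TZVP//B3LYP-D3(BJ)/def2-SVP in the gas phase for the oxazol-2-yl member, 16.1 kcal/mol, is higher than that for the trimethylsiloxy member, 13.5 kcal/mol.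

Does the progress of H3-O1 go along with the barrier here?

In this pair the lower barrier in electronic energy above the reactant at its lowest located minimum at ωB97M-V/def2-TZVP//B3LYP-D3(BJ)/def2-SVP in the gas phase goes with the larger share of its change in bond order that H3-O1 has made at the transition state.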